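`N#C[C:3]([CH:4]=[CH2:7])=[CH2:5].C[C:6]([N+](=O)[O-])=[CH2:8]`

Six atoms carry the whole change, and at the saddle point they close a ring of six: C3, C4, C7, C8, C6, C5. The shape there is endo. The diene is `N#C[C:3]([CH:4]=[CH2:7])=[CH2:5]`, with the cyano group on C3. Its partner is `C[C:6]([N+](=O)[O-])=[CH2:8]`, where C6 bears both the methyl and the nitro group and C8 is a plain methylene end. The product is `C[C@:6]1([N+](=O)[O-])[CH2:5][C:3](C#N)=[CH:4][CH2:7][CH2:8]1`.

Reading the bonds off the drawings: C7-C8 forms and C5-C6 forms. C4-C3 rises to a double bond. C7-C4 drops to a single bond, C3-C5 drops to a single bond, and C8-C6 drops to a single bond.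

Note to self on how the energies were obtained. The saddle point and the minima on both sides were optimised at B3LYP-D3(BJ)/def2-SVP in the gas phase; each other level is a single point on those same structures. Convention for everything below: barriers are counted from the separated molecules; unless something else is named they are given in electronic energy, in the gas phase, at B3LYP-D3(BJ)/def2-SVP.

Questions I want answered for this one saddle point. What does leaving the level of the geometries do to the barrier, and by how much? How high is the barrier at each level? What happens to the reaction energy?

Shifts come before the barriers, and I take the levels by name. Set against B3LYP-D3(BJ)/def2-SVP, PBE0-D3(BJ)/def2-SVP//B3LYP-D3(BJ)/def2-SVP lowers the barrier, counted from the separated molecules, by 1.4 kcal/mol, both in electronic energy in the gas phase. Next in the row, set against B3LYP-D3(BJ)/def2-SVP, ωB97X-D/def2-SVP//B3LYP-D3(BJ)/def2-SVP raises the barrier, counted from the separated molecules, by 4.6 kcal/mol, both in electronic energy in the gas phase. For the third one, set against B3LYP-D3(BJ)/def2-SVP, M06-2X/6-311+G(d,p)//B3LYP-D3(BJ)/def2-SVP raises the barrier, counted from the separated molecules, by 4.2 kcal/mol, both in electronic energy in the gas phase. With the other basis set, set against B3LYP-D3(BJ)/def2-SVP, M06-2X/def2-TZVP//B3LYP-D3(BJ)/def2-SVP raises the barrier, counted from the separated molecules, by 6.4 kcal/mol, both in electronic energy in the gas phase. To finish the row, set against B3LYP-D3(BJ)/def2-SVP, ωB97M-V/def2-TZVP//B3LYP-D3(BJ)/def2-SVP raises the barrier, counted from the separated molecules, by 7.4 kcal/mol, both in electronic energy in the gas phase.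

Now the barriers themselves. The starting value is a barrier of 11.2 kcal/mol in electronic energy above the separated molecules at B3LYP-D3(BJ)/def2-SVP in the gas phase. The single points then give a barrier of 9.8 kcal/mol in electronic energy above the separated molecules at PBE0-D3(BJ)/def2-SVP//B3LYP-D3(BJ)/def2-SVP in the gas phase. After that I have a barrier of 15.8 kcal/mol in electronic energy above the separated molecules at ωB97X-D/def2-SVP//B3LYP-D3(BJ)/def2-SVP in the gas phase. The fourth entry is a barrier of 15.4 kcal/mol in electronic energy above the separated molecules at M06-2X/6-311+G(d,p)//B3LYP-D3(BJ)/def2-SVP in the gas phase. Beside it stands a barrier of 17.6 kcal/mol in electronic energy above the separated molecules at M06-2X/def2-TZVP//B3LYP-D3(BJ)/def2-SVP in the gas phase. The row ends with a barrier of 18.6 kcal/mol in electronic energy above the separated molecules at ωB97M-V/def2-TZVP//B3LYP-D3(BJ)/def2-SVP in the gas phase.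

Reaction energies, same order of levels. The optimised structures have a reaction energy in electronic energy between the separate, relaxed molecules of the two sides at B3LYP-D3(BJ)/def2-SVP in the gas phase that comes to -50.4 kcal/mol. Then comes a reaction energy in electronic energy between the separate, relaxed molecules of the two sides at PBE0-D3(BJ)/def2-SVP//B3LYP-D3(BJ)/def2-SVP in the gas phase that comes to -60.5 kcal/mol. Third is a reaction energy in electronic energy between the separate, relaxed molecules of the two sides at ωB97X-D/def2-SVP//B3LYP-D3(BJ)/def2-SVP in the gas phase that comes to -57.8 kcal/mol. The calculation finds a reaction energy in electronic energy between the separate, relaxed molecules of the two sides at M06-2X/6-311+G(d,p)//B3LYP-D3(BJ)/def2-SVP in the gas phase that comes to -51.7 kcal/mol. Its neighbour is a reaction energy in electronic energy between the separate, relaxed molecules of the two sides at M06-2X/def2-TZVP//B3LYP-D3(BJ)/def2-SVP in the gas phase that comes to -48.8 kcal/mol. The closing entry is a reaction energy in electronic energy between the separate, relaxed molecules of the two sides at ωB97M-V/def2-TZVP//B3LYP-D3(BJ)/def2-SVP in the gas phase that comes to -50.8 kcal/mol.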